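`O=[N+]([O-])[C@H:2]([CH2:5][CH:4]=[CH2:9])[CH:8]=[CH2:7]>>O=[N+]([O-])/[CH:2]=[CH:8]\[CH2:7][CH2:9][CH:4]=[CH2:5]`

`COC(OC)[C@H:2]([CH2:5][CH:4]=[CH2:9])[CH:8]=[CH2:7]>>COC(OC)/[CH:2]=[CH:8]\[CH2:7][CH2:9][CH:4]=[CH2:5]`

The two reactions shown share their class: either one, taken from left to right as drawn, is a Cope rearrangement.

The nitro member and the dimethoxymethyl member share the same six carbons and the same bond changes. On the left-hand side of each reaction these carbons form one chain, C9, C4, C5, C2, C8, C7 in that order, with a double bond at each end. On the right-hand side they form a chain in a new order, C2, C8, C7, C9, C4, C5. Reading across the arrow, C7-C9 is a new single bond and C2-C5 is lost. C4-C5 rises to a double bond, and C2-C8 rises to a double bond. C4-C9 drops to a single bond, and C7-C8 drops to a single bond. The one group that is changed hangs on C2: a nitro group, bonded through its nitrogen, in the nitro member, and a dimethoxymethyl group, bonded through the carbon that carries the two methoxy groups, in the dimethoxymethyl member. On the left-hand side C2 is one end of the bond that breaks: the group sits directly on an atom whose bonds change. On the right-hand side the group is on C2 again, now a carbon of the double bond to C8.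

Which member has the lower, that is the more negative, reaction energy is said only for differences above 1.0 kcal/mol; at neither level is a structure relaxed again: reactants and products stand as optimised at B3LYP-D3(BJ)/def2-SVP; a reaction energy is, for both members, the difference between the reactant and the product, each at its lowest located minimum, left-hand side subtracted from right-hand side; neither the kind of energy nor the medium changes: each number is an electronic reaction energy in the gas phase.

The reaction energies at B3LYP-D3(BJ)/def2-SVP are 0.7 kcal/mol (the nitro member) and 0.9 kcal/mol (the dimethoxymethyl member): too close to call, the difference being 0.2 kcal/mol.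

The nitro member has a reaction energy of 1.4 kcal/mol at B3LYP-D3(BJ)/def2-TZVP, the dimethoxymethyl member one of -0.3 kcal/mol; the dimethoxymethyl member's reaction energy is the lower of the two, by 1.7 kcal/mol.

Run the dimethoxymethyl member's reaction forwards and the nitro member's backwards, on paper: the energy of that exchange is the dimethoxymethyl member's reaction energy less the nitro member's.

On going from B3LYP-D3(BJ)/def2-SVP to B3LYP-D3(BJ)/def2-TZVP the reaction energy of the nitro member shifts by +0.7 kcal/mol, the one of the dimethoxymethyl member by -1.2 kcal/mol: the difference goes from +0.2 kcal/mol to -1.7 kcal/mol, a change of 1.9 kcal/mol.

For 249 pairs from 192 reactions of the class, a reaction energy shifts by 0.5 kcal/mol in the median, a difference by 0.5 kcal/mol (sizes only); eight in ten differences change by 0.9 kcal/mol at most; a lower member can be named at B3LYP-D3(BJ)/def2-SVP in 184 pairs: at B3LYP-D3(BJ)/def2-TZVP the same member is lower in 166, the other in none, and the call is too close in 18; this pair was itself counted.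

Given a further pair from this class, take the difference at B3LYP-D3(BJ)/def2-TZVP to be its value at B3LYP-D3(BJ)/def2-SVP: within 0.9 kcal/mol of that value eight times out of ten; the ranking is kept in 166 of 184 ranked pairs; in this class one reaction energy alone shifts no more than a difference changes: 0.5 kcal/mol against 0.5 kcal/mol in the median; the accuracy of either level is not what these counts test.

Held against that rule, this pair's difference changes by 1.9 kcal/mol, outside the rule's 0.9 kcal/mol; and a ranking is possible at B3LYP-D3(BJ)/def2-TZVP (the dimethoxymethyl member lower) but not at B3LYP-D3(BJ)/def2-SVP.

How often such an estimate holds was counted on some computed cases of the class; for further cases it may hold less often.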